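How high is the barrier for the step `C[BH-:1](C)[O+:8]=[CH2:9]>>C[B:1](C)[O:8][CH3:9]`, and what does its transition state look like?

That is a good question to take slowly, and it helps to begin where a forecaster began. The forecaster could see the two structures, the bonds that change, the level and the medium. It could see none of the calculation's numbers.

The step drawn here, read from left to right, is a hydride shift from boron to carbon in the Lewis adduct of a borane and a carbonyl compound.

Read the drawing first. On the left, B1 bears two methyl groups, H1 and O8, with a formal negative charge on B1 and a formal positive charge on O8. O8 is doubly bonded to C9, a methylene end. On the right, the former H1 is bonded to C9, B1 stays bonded to O8, and neither B1 nor O8 has a formal charge. H1-C9 forms, B1-H1 breaks, and C9-O8 drops to a single bond.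

Now the reasoning from those structures. The forecaster reasoned that the two methyl groups would push electron density onto B1 and make H1 more hydridic. The forecaster judged C9 to be the most electrophilic kind of oxocarbenium carbon. The forecaster reasoned that the charges were already separated in the reactant and that the shift would neutralise them. The forecaster expected an easy climb on those grounds. The forecaster also expected a strongly downhill step toward a neutral alkoxyborane. The forecaster concluded that so downhill a step with so electrophilic an acceptor should have an early transition state. The forecaster pictured B1-H1 modestly stretched and H1-C9 still long. The forecaster then guessed a figure for the barrier and a length for each of those two bonds.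

With that on the table, we can turn to the calculation and take one thing at a time. Barriers are counted from the reactant at its lowest located minimum; unless something else is named they are given in free energy (harmonic, 1 M), in the gas phase, at M06-2X/def2-TZVP//B3LYP-D3(BJ)/def2-SVP.

For this step the calculation gives a 10.5 kcal/mol barrier in free energy (harmonic, 1 M) above the reactant at its lowest located minimum at M06-2X/def2-TZVP//B3LYP-D3(BJ)/def2-SVP in the gas phase. The blind forecast of 8.0 kcal/mol for the barrier in free energy (harmonic, 1 M) above the reactant at its lowest located minimum at M06-2X/def2-TZVP//B3LYP-D3(BJ)/def2-SVP in the gas phase was 2.5 kcal/mol too low.

The overall step carries a -52.4 kcal/mol reaction energy in free energy (harmonic, 1 M) between the separate, relaxed molecules of the two sides at M06-2X/def2-TZVP//B3LYP-D3(BJ)/def2-SVP in the gas phase.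

What moves at the saddle point? The optimised structure has a single imaginary frequency of 301i cm-1, and the path has a single stage. H1-C9 makes up 98% of the stretching of the two forming and breaking bonds in the imaginary mode, and B1-H1 makes up 2% of the stretching of the two forming and breaking bonds in the imaginary mode.

Take the bond that forms. The computed structures give H1-C9 at 1.10 Å at the product end of the path and H1-C9 at 1.93 Å at the transition state. The forecast of 1.50 Å for H1-C9 was 0.43 Å too short.

For the bond that breaks, the optimised structures have B1-H1 at 1.23 Å at the reactant end of the path and B1-H1 at 1.25 Å at the transition state. The forecast of 1.35 Å for B1-H1 was 0.10 Å too long, which counts as a hit.

That leaves the look of the saddle point, and for this we need bond orders and charges. Bond orders are Wiberg bond orders in the IAO basis and charges are IAO charges, at B3LYP-D3(BJ)/def2-SVP.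

The calculation shows H1-C9 with a bond order of 0.10 at the transition state and B1-H1 with a bond order of 0.80. Beside these two stand C9-O8 with a bond order of 1.63 and B1-O8 with a bond order of 0.32.

Each charge is best read as a pair of values. On the moving hydrogen the pair is a charge of -0.07 e on H1 at the reactant end of the path and a charge of -0.01 e on H1 at the transition state. On boron we find a charge of 0.10 e on B1 at the reactant end of the path and a charge of 0.18 e on B1 at the transition state. The receiving carbon has a charge of 0.16 e on C9 at the reactant end of the path and a charge of 0.17 e on C9 at the transition state.

One last measure puts the bond orders on a common scale. H1-C9 has made 10% of its change in bond order, and B1-H1 has made 15% of its change in bond order. The two forming and breaking bonds have made 13% of their change in bond order on average. The blind forecast that the transition state would be early holds: the saddle point is early.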